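`CC(C)(C)[S@:7](=[O:2])[S:6][CH2:3]c1ccco1>>CC(C)(C)[S:7][OH:2].c1coc([CH:3]=[S:6])c1`

`CCC[CH2:3][S:6][S@:7](C(C)(C)C)=[O:2]>>CCC[CH:3]=[S:6].CC(C)(C)[S:7][OH:2]`

Taken from left to right as drawn, the one reaction is a syn elimination of a thiosulfinate over five centres, giving a thiocarbonyl compound and a sulfenic acid and so is the other.

Both the 2-furyl member and the propyl member start from the same core: a tert-butyl group on S7, O2 doubly bonded to S7, S7 singly bonded to S6, S6 bonded to C3, and H3 on C3. The left-hand side of each reaction holds one molecule, the thiosulfinate. The right-hand side of each holds two: a sulfenic acid, in which the tert-butyl group, S7, O2 and H3 form a chain, and a thiocarbonyl compound built around C3 and S6. Reading the drawing, both members share the same bond changes. The H3-O2 bond is new on the right-hand side. The H3-C3 bond and the S6-S7 bond are gone. C3-S6 rises to a double bond, and S7-O2 drops to a single bond. The one group changed is the substituent on C3: a furan ring in the 2-furyl member, joined to C3 through the ring carbon next to the ring oxygen, and a straight propyl chain in the propyl member, joined to C3 through its end carbon. On both sides of each reaction, that group stands directly on C3, itself an atom whose bonds change.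

One definition serves both members: right-hand side less left-hand side, taken between the separate, relaxed molecules of the two sides; structures are not part of the comparison: reactants and products are those of B3LYP-D3(BJ)/def2-SVP, and so are the harmonic frequencies; what is compared throughout is the reaction energy at B3LYP-D3(BJ)/def2-SVP in the gas phase; which member has the lower, that is the more negative, reaction energy is said only for differences above 1.0 kcal/mol; in the free energies the temperature is 298.15 K and each molecule is an ideal gas at 1 atm; both reactions split one molecule into two; the entropy gained with the new free motion enters only the free energy, with a minus sign.

In electronic energy, 11.5 kcal/mol is computed as the reaction energy of the 2-furyl member, 18.3 kcal/mol as that of the propyl member; the 2-furyl member's reaction energy is the lower of the two, by 6.8 kcal/mol.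

The reaction energies in free energy are -2.2 kcal/mol (the 2-furyl member) and 4.0 kcal/mol (the propyl member), so that the 2-furyl member lies 6.2 kcal/mol lower.

Subtracting the 2-furyl member's reaction energy from the propyl member's gives the energy of a formal exchange: the propyl member's reaction forwards, the 2-furyl member's backwards.

Between electronic energy and free energy the shifts in reaction energy are -13.7 kcal/mol for the 2-furyl member, -14.3 kcal/mol for the propyl member; the difference reads +6.8 kcal/mol in electronic energy and +6.2 kcal/mol in free energy and so changes by 0.6 kcal/mol.

The count for this class covers 64 pairs built from 51 reactions: this change of the kind of energy shifts a reaction energy by 13.8 kcal/mol and the difference within a pair by 0.3 kcal/mol, median sizes; in eight pairs out of ten the difference changes by at most 0.7 kcal/mol; for the 52 pairs that can be ranked in electronic energy, the ranking in free energy is the same in 50, reversed in none and too close to call in 2; that count includes this pair.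

If a further pair from the class is to be judged, the difference in electronic energy is kept as the estimate in free energy, with 0.7 kcal/mol either way covering eight cases out of ten; in 50 of the 52 ranked pairs the lower member stays the same; single reaction energies are shifted at least twice as much, 13.8 kcal/mol against 0.3 kcal/mol in the median; the 0.7 kcal/mol reflects how the differences scatter, not how accurate the harmonic treatment is.

For this pair the rule is off by 0.6 kcal/mol, a miss within the 0.7 kcal/mol that covers eight pairs in ten; the ranking is the same both times: the 2-furyl member lies lower in electronic energy and in free energy.

How often such an estimate holds was counted on some computed cases of the class; for further cases it may hold less often.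

The def2-SVP basis is too small for the bonds of oxidised sulfur. With the geometries unchanged, a better level, ωB97M-V/def2-TZVP, gives electronic reaction energies of +17.3 kcal/mol for the 2-furyl member and +21.3 kcal/mol for the propyl member. In free energy that makes +3.6 kcal/mol for the 2-furyl member, which is uphill, not downhill.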